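`CC(C)[C@H:5](C(C)(C)C)[C:8](=O)[N:7]=[N+:2]=[N-:6]>>CC(C)[C@H:5](C(C)(C)C)[N:7]=[C:8]=O.[N:2]#[N:6]`

`CC(C)[C@@H:5](C(=O)N(C)C)[C:8](=O)[N:7]=[N+:2]=[N-:6]>>CC(C)[C@@H:5](C(=O)N(C)C)[N:7]=[C:8]=O.[N:2]#[N:6]`

Taken from left to right as drawn, each of the two reactions is a Curtius rearrangement.

The tert-butyl member and the dimethylcarbamoyl member share their frame: one molecule on the left-hand side, two on the right-hand side, and the same labelled atoms in the bond changes. The left-hand molecule is an acyl azide. C5 carries an isopropyl group and a hydrogen and is bonded to the carbonyl carbon C8, and C8 carries the azide chain N7, N2, N6. The right-hand side holds an isocyanate and a molecule of dinitrogen made of N2 and N6.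

Bond changes, the same for both members: C5-N7 forms, a bond the left-hand side lacks. C5-C8 and N7-N2 are gone. C8-N7 rises to a double bond, and N2-N6 rises to a triple bond.

The one group that changes between the members stands on C5: a tert-butyl group in the tert-butyl member, attached through its quaternary carbon, and a dimethylcarbamoyl group in the dimethylcarbamoyl member, attached through its carbonyl carbon. C5 is an atom whose bonds change, so the group sits on such an atom on both sides of each reaction. On the left-hand side it is next to C8, on the right-hand side next to N7.

Reactants and products keep the structures optimised at B3LYP-D3(BJ)/def2-SVP, where their harmonic frequencies are computed as well; right-hand side less left-hand side, taken between the separate, relaxed molecules of the two sides: that is either member's reaction energy; reaction energies are ranked with their signs, the more negative being the lower, and not ranked at 1.0 kcal/mol or less apart; the four reaction energies are computed at B3LYP-D3(BJ)/def2-SVP for the gas phase; each free energy is that of ideal gases at 1 atm and 298.15 K; two product molecules have more free motion than the one reactant had, and only the free energy counts that gain of entropy.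

The reaction energies in electronic energy are -46.1 kcal/mol (the tert-butyl member) and -45.6 kcal/mol (the dimethylcarbamoyl member); the two differ by 0.5 kcal/mol: too close to call.

The tert-butyl member has a reaction energy of -59.4 kcal/mol in free energy, the dimethylcarbamoyl member one of -58.0 kcal/mol, so that the tert-butyl member lies 1.4 kcal/mol lower.

Subtracting the tert-butyl member's reaction energy from the dimethylcarbamoyl member's gives the energy of a formal exchange: the dimethylcarbamoyl member's reaction forwards, the tert-butyl member's backwards.

As the kind of energy changes, the tert-butyl member's reaction energy shifts by -13.3 kcal/mol, the dimethylcarbamoyl member's by -12.4 kcal/mol; the difference reads +0.5 kcal/mol in electronic energy and +1.4 kcal/mol in free energy and so changes by 0.9 kcal/mol.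

Within the class (297 counted pairs from 203 reactions), this change of the kind of energy shifts a reaction energy by 12.7 kcal/mol and the difference within a pair by 0.4 kcal/mol, median sizes; in eight pairs out of ten the difference changes by at most 0.8 kcal/mol; for the 148 pairs that can be ranked in electronic energy, the ranking in free energy is the same in 126, reversed in none and too close to call in 22; this pair is one of the pairs counted for the class.

Looking ahead to the next pair of this class, no correction is applied: the difference in electronic energy is taken over in free energy, and eight times out of ten that misses by 0.8 kcal/mol or less; the lower member stays the lower in 126 of 148 pairs that can be ranked; a difference changes by 0.4 kcal/mol in the median, a reaction energy on its own shifts by 12.7 kcal/mol: at least twice as much; the accuracy of the harmonic treatment is not what these counts test.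

For this pair the rule is off by 0.9 kcal/mol, a miss outside the 0.8 kcal/mol that covers eight pairs in ten; in electronic energy no lower member can be named, while in free energy the tert-butyl member lies lower.

How often such an estimate holds was counted on some computed cases of the class; for further cases it may hold less often.

B3LYP-D3(BJ)/def2-SVP puts the electronic reaction energies too high: on the same geometries ωB97M-V/def2-TZVP gives -55.0 kcal/mol for the tert-butyl member and -55.2 kcal/mol for the dimethylcarbamoyl member.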